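All the forecaster had to go on was the drawn reaction, the list of bonds that change, the level, the medium and the question put to it. It had none of the calculation's numbers in front of it: no barrier, no distance, no bond order.

The reaction as drawn is `C1CC1[NH2+:8][BH3-:9].FC[CH:3]=[O:2]>>C1CC1[NH:8][BH2:9].FC[CH2:3][OH:2]`. The step drawn here, read from left to right, is a transfer of two hydrogens from an amine borane to a carbonyl group. Partner A is `[BH3-:9][NH2+:8]C1CC1`, which bears H8, H9, N8 and B9, and partner B is `[O:2]=[CH:3]CF`, which bears O2 and C3. In the drawing, N8 carries the cyclopropyl ring, B9, H8 and one more hydrogen, and B9 carries H9 and two more hydrogens. C3 carries a fluoromethyl group and is double-bonded to O2. Two bonds break, H8-N8 and B9-H9, and two form, H8-O2 and H9-C3. So both hydrogens end up on partner B, which leaves as an alcohol.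

The forecaster reasoned that H9 would go over to C3 as a hydride and that H8 would go over to O2 as a proton. It argued that the hydride had to move first because that shift would put negative character on O2. That character on O2 should then pull H8 across. At the transition state B9-H9 should be clearly stretched, while H8-N8 should give way only modestly with H8 still largely on N8.

For the height of the barrier, the forecaster reasoned that the fluoromethyl group would make C3 more electrophilic and would lower the barrier relative to a plain alkyl aldehyde. It thought that the cyclopropyl group would add slightly to the hydride character on B9. It also judged amine boranes reluctant toward carbonyl groups without a catalyst, which is mistaken for primary amine boranes like this one, as they readily reduce aldehydes unaided. The forecaster concluded that the barrier would stand below that of an unactivated aldehyde. It pictured the hydride partway across and the proton trailing, and it concluded that the transition state would be central.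

Now to the optimised transition state, starting at nitrogen. For the bond that H8 is leaving, the calculation has an H8-N8 distance of 1.03 Å at the reactant end of the path and an H8-N8 distance of 1.12 Å at the transition state. The forecast of 1.12 Å for H8-N8 turned out exactly right, which counts as a hit.

The boron side comes out with a B9-H9 distance of 1.23 Å at the reactant end of the path and a B9-H9 distance of 1.36 Å at the transition state. The forecast of 1.40 Å for B9-H9 turned out 0.04 Å too long, which counts as a hit.

On the receiving end, the optimised structure has an H8-O2 distance of 1.43 Å and an H9-C3 distance of 1.40 Å. The finished bonds have an H8-O2 distance of 0.97 Å at the product end of the path and an H9-C3 distance of 1.11 Å.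

Distances tell one part of the story. The other part is how far each bond has got. For that, by bond order is meant the Wiberg bond order in the IAO basis, by charge the IAO charge, at B3LYP-D3(BJ)/def2-SVP. On the route of H8 the structure shows an H8-N8 bond order of 0.64 at the transition state and an H8-O2 bond order of 0.24. On the route of H9 it shows a B9-H9 bond order of 0.53 and an H9-C3 bond order of 0.41. Away from the two hydrogens there stand a C3-O2 bond order of 1.39 and a B9-N8 bond order of 0.88.

Put as progress, H8-O2 stands at 25% of its change in bond order, and H8-N8 stands at 25% of its change in bond order. Along the path H8-O2 and H8-N8 change together. For the other hydrogen, H9-C3 stands at 43% of its change in bond order at the transition state, and B9-H9 stands at 46% of its change in bond order. B9-H9 and H9-C3 are about equally far along at the transition state, and B9-H9 is further along than H8-N8 at the transition state. The path has a single stage, and the structure has a synchronicity of 0.81 at the transition state. The four forming and breaking bonds have made 35% of their change in bond order on average at the transition state. The blind forecast that the transition state would be central does not hold: the transition state is early.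

Next, the orbitals of the two partners. Partner A has the HOMO of partner A at -7.3 eV at B3LYP-D3(BJ)/def2-SVP and the LUMO of partner A at 0.6 eV at B3LYP-D3(BJ)/def2-SVP. Partner B has the HOMO of partner B at -7.5 eV at B3LYP-D3(BJ)/def2-SVP and the LUMO of partner B at -1.3 eV at B3LYP-D3(BJ)/def2-SVP. The gap from the HOMO of partner B to the LUMO of partner A at B3LYP-D3(BJ)/def2-SVP, 8.1 eV, is larger than the gap from the HOMO of partner A to the LUMO of partner B at B3LYP-D3(BJ)/def2-SVP, 6.0 eV.

On to the energy. Unless the sentence names something else, read every energy as electronic energy at ωB97M-V/def2-TZVP on geometries from B3LYP-D3(BJ)/def2-SVP in the gas phase and every barrier as measured from the complex of the two partners. Bending each partner into its shape at the transition state has a price, and the electronic distortion energy of partner B at B3LYP-D3(BJ)/def2-SVP in the gas phase, 13.1 kcal/mol, is smaller than that of partner A, 16.7 kcal/mol. Once in that shape, the partners meet with an electronic interaction energy of -35.1 kcal/mol between the two distorted partners at the transition state at B3LYP-D3(BJ)/def2-SVP in the gas phase. Between the two ends of the path lies a -19.8 kcal/mol reaction energy between the minima at the two ends of the path, in electronic energy at ωB97M-V/def2-TZVP//B3LYP-D3(BJ)/def2-SVP in the gas phase. The climb comes out as a barrier that comes to 11.2 kcal/mol above the complex of the two partners, in electronic energy at ωB97M-V/def2-TZVP//B3LYP-D3(BJ)/def2-SVP in the gas phase. The blind forecast of 19.0 kcal/mol for the barrier in electronic energy above the complex of the two partners at ωB97M-V/def2-TZVP//B3LYP-D3(BJ)/def2-SVP in the gas phase turned out 7.8 kcal/mol too high.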